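Two lactones can grow out of one pair of molecules: how high is the barrier to each, and what at the two transition states stands beside the gap between those barriers?

Before any energy, the atoms have to be placed. In `CO[C:6](C)=[C:2]=O`, C6 carries a methoxy group and a methyl group and is double-bonded to C2, which bears a terminal oxygen. In `FC(F)[CH:1]=[O:5]`, C1 carries one hydrogen and a difluoromethyl group and is double-bonded to O5. What has to happen between them can be read from the drawing: `CO[C:6](C)=[C:2]=O.FC(F)[CH:1]=[O:5]>>CO[C@@:6]1(C)[C:2](=O)[O:5][C@H:1]1C(F)F`. C6-C1 forms, and C2-O5 forms. C6-C2 drops to a single bond, and C1-O5 drops to a single bond. Each product holds a four-membered ring. Going round that ring, one meets C6, C2, O5 and C1.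

Where, then, is the fork, if both paths change the same bonds? It lies in a name and one ring carbon: the cis lactone `CO[C@@:6]1(C)[C:2](=O)[O:5][C@H:1]1C(F)F` and the trans lactone `CO[C@@:6]1(C)[C:2](=O)[O:5][C@@H:1]1C(F)F` are drawn alike at C6 and with opposite configuration at C1. A sceptic takes nothing on trust from those two names. They say how a product is drawn, and a barrier has to be computed. Three things must be known for each path: how long the forming bonds are at the transition state, how far they have come, and how high the barrier stands. Can the two paths be told apart in these terms at all?

Take the cis lactone path to begin with. The optimised structure has C6-C1 at 2.13 Å and C2-O5 at 2.06 Å at the transition state of the cis lactone path. A length is only a distance between two atoms, and the amount of bonding needs a measure of its own. For that measure, bond orders are Wiberg bond orders in the IAO basis, at B3LYP-D3(BJ)/def2-SVP. The two forming bonds have made 30% of their change in bond order on average at the transition state of the cis lactone path. Do the two bonds keep pace with each other? The calculation reports a synchronicity of 0.84 at the transition state of the cis lactone path.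

The same questions now go to the trans lactone path. Its computed structure has C6-C1 at 2.23 Å and C2-O5 at 2.11 Å at the transition state of the trans lactone path. The two forming bonds have made 25% of their change in bond order on average. For the balance between the two bonds, there is a synchronicity of 0.87 at the transition state of the trans lactone path.

Geometry and bond order are in hand, and the height of each barrier is still open. What follows is electronic energy at ωB97M-V/def2-TZVP on geometries from B3LYP-D3(BJ)/def2-SVP in the gas phase wherever nothing else is named, with each barrier counted from the separated molecules. Set side by side, from the trans lactone path to the cis lactone path the barrier in electronic energy above the separated molecules at ωB97M-V/def2-TZVP//B3LYP-D3(BJ)/def2-SVP in the gas phase goes up by 6.0 kcal/mol, from 13.7 kcal/mol to 19.7 kcal/mol. The trans lactone path is favoured over the cis lactone path, of the paths computed.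

What, then, differs at the two transition states? The fair procedure is to ask the same thing of both paths, one bond at a time. Take C6-C1: C6-C1 at the transition state of the cis lactone path, 2.13 Å, is shorter than that bond at the transition state of the trans lactone path, 2.23 Å. And C2-O5? C2-O5 at the transition state of the trans lactone path, 2.11 Å, is longer than that bond at the transition state of the cis lactone path, 2.06 Å. Is the balance between the two forming bonds any different? The synchronicity at the transition state of the trans lactone path, 0.87, and that at the transition state of the cis lactone path, 0.84, are about the same. Does either transition state stand close to the products? The transition state is early in both paths.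

Two more questions deserve an answer, one on the products and one on the method. How do the two products compare in energy? The reaction energy in electronic energy between the separate, relaxed molecules of the two sides at ωB97M-V/def2-TZVP//B3LYP-D3(BJ)/def2-SVP in the gas phase on the trans lactone path, -47.6 kcal/mol, and that on the cis lactone path, -47.9 kcal/mol, are about the same. What does the method behind the geometries give for the two barriers? The barrier in electronic energy above the separated molecules at B3LYP-D3(BJ)/def2-SVP in the gas phase on the cis lactone path, 14.8 kcal/mol, is higher than that on the trans lactone path, 8.7 kcal/mol.

And the C6-C1 distance at the transition state: does it go along with the barrier here?

In this pair the lower barrier in electronic energy above the separated molecules at ωB97M-V/def2-TZVP//B3LYP-D3(BJ)/def2-SVP in the gas phase goes with the longer C6-C1 distance at the transition state.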